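`CC(C)[N+:2](=[CH2:3])[CH-:9]C.O[CH2:8]O`

C8-C9, C3-H8 and C8-H8 are the bonds to be made and broken in the reaction `CC(C)[N+:2](=[CH2:3])[CH-:9]C.O[CH2:8]O>>CC(C)[N:2]([CH3:3])[CH:9](C)[CH:8](O)O`. This step is classed by the bonds that change in it: a carbon-carbon bond forms, a carbon-hydrogen bond forms, a carbon-hydrogen bond breaks and a carbon-nitrogen double bond becomes a single bond; the other members are steps that start from two molecules, taken from a public data set and computed anew, that share this pattern. For the class it counts which bonds change and which of them share an atom, nothing else in the molecules; no member has more than 10 non-hydrogen atoms.

One reactant, `[CH2:3]=[N+:2]([CH-:9]C)C(C)C`, is neutral overall and carries two formal charges, plus on nitrogen N2 and minus on carbon C9. N2 has three carbon neighbours: the branching carbon of an isopropyl group, C9 through a single bond, and the methylene carbon C3 through a double bond. C9 bears a methyl group and one hydrogen, and C3 bears two hydrogens. The other reactant, `O[CH2:8]O`, is methanediol: its one carbon, C8, bears two hydroxyl groups and two hydrogens, and one of these hydrogens is H8. Between the two molecules, C8-C9 forms, and this new bond joins the negatively charged carbon C9 to the diol carbon C8. H8 starts on C8 and ends on C3, in the other molecule: C8-H8 breaks and C3-H8 forms. N2-C3 drops to a single bond. The C8-C9 bond and the third hydrogen on C3 are what is new in the product, `CC(C)[N:2]([CH3:3])[CH:9](C)[CH:8](O)O`: C3 is a methyl group on N2, C9 bears N2, C8, a methyl group and one hydrogen, and C8 bears two hydroxyl groups and one hydrogen. Neither N2 nor C9 carries a formal charge there, and the product is a tertiary amine.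

Both barriers count from the separated molecules, at B3LYP-D3(BJ)/def2-SVP in the gas phase, with geometries and harmonic frequencies of that level; in this class two molecules meet at the saddle point. At absolute zero the vibrations still hold energy, the zero-point energy; its change up to the saddle point corrects the electronic barrier. This step's barrier: 27.1 kcal/mol in electronic energy, 26.0 kcal/mol with zero-point energy; the correction is -1.1 kcal/mol. 64 steps counted for the class: a median correction of -0.9 kcal/mol, four in five between -1.6 kcal/mol and -0.2 kcal/mol; this step's correction lies inside that range. The rule to carry over: electronic barrier less 0.9 kcal/mol gives the barrier with zero-point energy, within 0.7 kcal/mol for at least four in five counted steps. Applied here the rule yields 26.2 kcal/mol, the calculation 26.0 kcal/mol; that leaves 0.2 kcal/mol, which is inside the margin.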